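`CCC(=O)C[N+:2]([B-:8](F)(F)[CH2:5][CH:6]=[CH2:1])=[CH2:7]>>CCC(=O)C[N:2]([B:8](F)F)[CH2:7][CH2:1][CH:6]=[CH2:5]`

`CC(=O)C[N+:2]([B-:8](F)(F)[CH2:5][CH:6]=[CH2:1])=[CH2:7]>>CC(=O)C[N:2]([B:8](F)F)[CH2:7][CH2:1][CH:6]=[CH2:5]`

The pair shown is made of two reactions of a single class: each time, from left to right as drawn, a transfer of the allyl group from boron to the imine carbon within the adduct of an allylborane with an imine, over a ring of six, giving an aminoborane.

The propanoyl member and the acetyl member share one reacting core, and each labelled atom stands in the same place in both. Each left-hand side is a single molecule with two formal charges, positive on N2 and negative on B8. There, N2 is doubly bonded to the methylene carbon C7 and singly bonded to B8, which carries two fluorines and the allyl chain of C5, C6 and C1, with C1 at its terminal double bond. Each right-hand side is a single molecule with no formal charges. The new bond on that side is C1-C7, and C5-B8 is gone, so B8 carries no carbon. C6-C5 rises to a double bond, C1-C6 drops to a single bond, and N2-C7 drops to a single bond. C7, C1, C6 and C5 now form an unbranched chain on N2, with C5 at its end. The one changed group is the acyl group: propanoyl in the propanoyl member, acetyl in the acetyl member, which puts an ethyl or a methyl group on the carbonyl carbon. On both sides of each reaction, this acyl group is bonded to a methylene carbon that is itself bonded to N2. It therefore stands further off, neither on an atom whose bonds change nor next to one.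

Both reaction energies are defined alike: the difference between the reactant and the product, each at its lowest located minimum, with the left-hand side subtracted; lower means more negative or less positive, and a lower member is named only where the two differ by more than 1.0 kcal/mol; the four reaction energies are electronic energies, computed at B3LYP-D3(BJ)/def2-SVP; the structures of reactants and products were optimised once, in the gas phase, and both media use them. The propanoyl member's reaction energy in the gas phase amounts to -25.5 kcal/mol, the acetyl member's to -23.4 kcal/mol; the two differ by 2.1 kcal/mol, with the propanoyl member the lower. In a conductor-like polarizable continuum model of toluene the propanoyl member shows a reaction energy of -22.8 kcal/mol, the acetyl member one of -21.0 kcal/mol; the two differ by 1.8 kcal/mol, with the propanoyl member the lower. The difference, the acetyl member's reaction energy less the propanoyl member's, is what a formal exchange would cost or give: the acetyl member's reaction forwards together with the propanoyl member's backwards. The propanoyl member's reaction energy shifts by +2.7 kcal/mol between the gas phase and the conductor-like model of toluene; the acetyl member's shifts by +2.4 kcal/mol; the difference was +2.1 kcal/mol and becomes +1.8 kcal/mol: a change of 0.3 kcal/mol. The count for this class covers 182 pairs built from 134 reactions: a reaction energy shifts by 3.0 kcal/mol in the median, a difference by 0.3 kcal/mol (sizes only); eight in ten differences change by 0.6 kcal/mol at most; a lower member can be named in the gas phase in 102 pairs: in the conductor-like model of toluene the same member is lower in 95, the other in none, and the call is too close in 7; this pair is one of the pairs counted for the class. If a further pair from the class is to be judged, the difference in the conductor-like model of toluene can be put equal to the one in the gas phase, a rule that is off by 0.6 kcal/mol or less eight times out of ten; of the 102 ranked pairs the ranking survives in 95; one reaction energy alone shifts by 3.0 kcal/mol in the median, at least double the 0.3 kcal/mol of a difference; the accuracy of the continuum model is not what these counts test. Carried over unchanged, this pair's difference would be off by 0.3 kcal/mol, within the 0.6 kcal/mol allowed; in the gas phase as in the conductor-like model of toluene, the lower reaction energy belongs to the propanoyl member.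

How often such an estimate holds was counted on some computed cases of the class; for further cases it may hold less often.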